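`CCN1[CH2:9][CH:6]=[CH:8][CH2:1]1>>CCn1[cH:9][cH:6][cH:8][cH:1]1.[H][H]`

`COCN1[CH2:9][CH:6]=[CH:8][CH2:1]1>>COCn1[cH:9][cH:6][cH:8][cH:1]1.[H][H]`

Read from left to right, both reactions drawn here are of one class: each is a loss of dihydrogen from a five-membered ring (a 1,4-elimination across the ring).

The two structures differ at a single place: the substituent on the ring nitrogen is an ethyl group in the ethyl member and a methoxymethyl group in the methoxymethyl member. Each reactant is a five-membered ring of one nitrogen and four carbons. The nitrogen is bonded to the two methylene carbons C9 and C1, and these are linked through C6 and C8, which share the ring's one double bond. In both reactions the C9-H9 and C1-H1 bonds break, and the new H9-H1 bond forms. C9-C6 rises to a double bond, C8-C1 rises to a double bond, and C6-C8 drops to a single bond. The changed group stands on the nitrogen, next to both C9 and C1. The products are dihydrogen and a pyrrole that keeps the substituent on its nitrogen.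

For either member a barrier is the height above the reactant at its lowest located minimum; one set of geometries, from B3LYP-D3(BJ)/def2-SVP, serves both levels; the barriers are told in electronic energy, in the gas phase; no lower barrier is named where the two lie within 1.0 kcal/mol. At B3LYP-D3(BJ)/def2-SVP the barrier is 45.5 kcal/mol for the ethyl member and 47.8 kcal/mol for the methoxymethyl member; the gap is 2.3 kcal/mol, and the lower barrier is the ethyl member's. The barriers at ωB97M-V/def2-TZVP are 47.8 kcal/mol for the ethyl member and 49.8 kcal/mol for the methoxymethyl member; the gap is 2.0 kcal/mol, and the lower barrier is the ethyl member's. Going from B3LYP-D3(BJ)/def2-SVP to ωB97M-V/def2-TZVP, the barrier of the ethyl member moves by +2.3 kcal/mol, that of the methoxymethyl member by +2.0 kcal/mol; the methoxymethyl member's barrier less the ethyl member's makes a gap of +2.3 kcal/mol before the change and of +2.0 kcal/mol after, a move of 0.3 kcal/mol. Over 213 counted pairs, made of 178 reactions of this class, a gap moves by 0.1 kcal/mol in the median where a barrier moves by 2.7 kcal/mol (sizes alone), and by 0.3 kcal/mol or less in eight pairs of ten; 60 of the pairs have a gap that is called at B3LYP-D3(BJ)/def2-SVP: at ωB97M-V/def2-TZVP the order is kept in 56 of these, turned round in none and too close to call in 4; this pair is among those counted. If a further pair of this class is in question, what the gap is at B3LYP-D3(BJ)/def2-SVP serves as the estimate at ωB97M-V/def2-TZVP, and 0.3 kcal/mol is what eight of ten keep within; the barriers themselves move at least twice as far: 2.7 kcal/mol in the median against 0.1 kcal/mol; none of these numbers says how accurate either level is. Here the gap moves by 0.3 kcal/mol and so lies within the 0.3 kcal/mol that eight of ten keep; the ethyl member has the lower barrier at B3LYP-D3(BJ)/def2-SVP and at ωB97M-V/def2-TZVP alike: the order holds.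

How often such an estimate holds was counted on some computed cases of the class; for further cases it may hold less often.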